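`FC(F)(F)[C:7]#[N+:4][O-:3].C[C:9]1=[CH:5]CCCC1=O`

One position varies in this series, the group on C9, and four groups are tried there: methyl, methoxy, chloro and fluoro. Everything else stays put. One reactant is the same molecule every time, `[O-:3][N+:4]#[C:7]C(F)(F)F`, a linear chain with C7 bonded to N4, N4 bonded to O3, and a trifluoromethyl group on C7. The other reactant is a six-membered ring ketone with one double bond in the ring, and the varied group sits on the alkene carbon next to the ketone carbon. For the methyl member the whole reaction is drawn like this: `FC(F)(F)[C:7]#[N+:4][O-:3].C[C:9]1=[CH:5]CCCC1=O>>C[C@:9]12C(=O)CCC[C@H:5]1[O:3][N:4]=[C:7]2C(F)(F)F`.

Reading the drawing from left to right: two bonds form, C7-C9 and O3-C5. C7 goes onto C9, O3 goes onto C5, N4-C7 drops from a triple to a double bond, and C9-C5 drops to a single bond. The reacting atoms C7, N4, O3, C5 and C9 make a ring of five atoms at the transition state, in all four members. In the drawn product this new ring shares the C9-C5 bond with the ketone ring. C9 ends up with four bonds to non-hydrogen atoms: the varied group, the ketone carbon, C5 and C7. C5 keeps its hydrogen.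

The other three ring ketones are `CO[C:9]1=[CH:5]CCCC1=O` for methoxy, `O=C1CCC[CH:5]=[C:9]1Cl` for chloro and `O=C1CCC[CH:5]=[C:9]1F` for fluoro. What differs therefore sits right on a reacting atom: the group is bonded directly to C9, the atom that takes up the new bond to C7, and it is two bonds away from C5, the atom that takes up O3. Ring size gives no way of sorting the members, and neither do the atoms that take up the new bonds, as these are the same throughout. The one useful grouping from the drawings is the atom attached to C9: carbon in the methyl member, oxygen in the methoxy member, a halogen in the chloro and fluoro members.

Two things to pin down now. How high is the barrier for each group? And which other quantity shifts from member to member alongside it?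

A note to self before any energies: unless the sentence names something else, read every energy as electronic energy at ωB97M-V/def2-TZVP on geometries from B3LYP-D3(BJ)/def2-SVP in the gas phase and every barrier as measured from the separated molecules.

Start with the carbon-bound and oxygen-bound groups. In the calculation, the barrier in electronic energy above the separated molecules at ωB97M-V/def2-TZVP//B3LYP-D3(BJ)/def2-SVP in the gas phase for the methoxy member, 13.9 kcal/mol, is higher than that for the methyl member, 11.3 kcal/mol. Now the two halogens: the computed result is that the barrier in electronic energy above the separated molecules at ωB97M-V/def2-TZVP//B3LYP-D3(BJ)/def2-SVP in the gas phase for the chloro member, 12.3 kcal/mol, and that for the fluoro member, 12.7 kcal/mol, are about the same. Across the four members the barriers span a range of 2.6 kcal/mol between the lowest and the highest value of the barrier in electronic energy above the separated molecules at ωB97M-V/def2-TZVP//B3LYP-D3(BJ)/def2-SVP in the gas phase in the series.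

Does the reaction energy shift along with the barrier? Each member makes the same two new bonds, and the drawn products differ only in the group on C9. In rising order of the reaction energy in electronic energy between the separate, relaxed molecules of the two sides at ωB97M-V/def2-TZVP//B3LYP-D3(BJ)/def2-SVP in the gas phase: the methyl member, -51.2 kcal/mol, and the fluoro member, -50.3 kcal/mol, about the same; the chloro member, -48.8 kcal/mol, and the methoxy member, -47.9 kcal/mol, about the same.

Next, a geometric quantity. How long are the two forming bonds at the transition state? Take O3-C5 across all the members. In rising order of the length of O3-C5 at the transition state: the methoxy member, 2.21 Å; the chloro member, 2.27 Å; the fluoro member, 2.31 Å, and the methyl member, 2.33 Å, about the same. Over at C9, the optimised geometries have a C7-C9 distance of 2.25 Å at the transition state of the methyl member and a C7-C9 distance of 2.35 Å at the transition state of the methoxy member. The two halogen members have a C7-C9 distance of 2.22 Å at the transition state of the chloro member and a C7-C9 distance of 2.21 Å at the transition state of the fluoro member.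

Distance is one measure of where a saddle point sits. The other is how far each new bond has travelled on its way to the product, and for that I need one definition. By bond order is meant the Wiberg bond order in the IAO basis, at B3LYP-D3(BJ)/def2-SVP. Where on the path does the saddle point lie, then? The transition state is early in all four members.

Bond by bond, beginning with the methyl member: C7-C9 has covered 28% of the way to its product bond order at the transition state of the methyl member, and O3-C5 has covered 24% of the way to its product bond order. On to the chloro group: C7-C9 has covered 29% of the way to its product bond order at the transition state of the chloro member, and O3-C5 has covered 26% of the way to its product bond order. The fluoro group comes next: C7-C9 has covered 29% of the way to its product bond order at the transition state of the fluoro member, and O3-C5 has covered 25% of the way to its product bond order.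

The oxygen-bound group gets its own line in these notes. C7-C9 has covered 25% of the way to its product bond order at the transition state of the methoxy member, and O3-C5 has covered 29% of the way to its product bond order. How do the two bonds of this member compare? At the transition state of the methoxy member, O3-C5 and C7-C9 are about equally far along.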